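The forecaster had the drawings, the bonds that change and the question. It had no number from the calculation: no energy, no distance, no bond order. Drawn from left to right, the reaction is `[O-:4][C@@:2](OC(C)(C)C)([NH2+:6]C1(CCC1)c1[nH]c2cccc(C(N)=O)c2n1)Oc1ccccc1.c1[nH:1][c:9](=[O:5])ccc1>>C1CCC1([NH:6][C@:2]([OH:4])(Oc1ccccc1)OC(C)(C)C)c1nc2c(cccc2[nH]1)C(N)=O.[n:1]1[c:9](cccc1)[OH:5]`. The change drawn is a proton relay by way of 2-pyridone that turns a zwitterionic tetrahedral adduct into the neutral form.

Reading the drawing as a bench chemist would, the substrate has four groups on C2: a tert-butoxy oxygen, a phenoxy oxygen, O4 with a formal negative charge, and N6 with a formal positive charge. N6 carries H6 and is also bonded to a carbon of a cyclobutane ring. The pyridone has H1 on N1 and O5 double-bonded to C9. In the products O4 carries the former H1, N6 is no longer bonded to H6, and O5 carries the former H6. O4-H1 and H6-O5 form, while N6-H6 and N1-H1 break.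

The forecaster reasoned that the pyridone would work as a two-handed shuttle, giving H1 to O4 and taking H6 from N6 in one move. It argued that separated charges on nearby atoms would be costly with nothing around them, and that they would be easy to give up. The forecaster judged that the barrier should follow from that cost. It reasoned that O4 would be the strongest base present and that N1-H1 would be fairly acidic. H1 should therefore sit close to O4 in the transition structure. The forecaster argued that charge building on the pyridone would make O5 a better base. H6 was expected to be nearer N6 or roughly shared, with an unfinished contact to O5.

A neural network potential named OrbMol v2 provided the coordinates and energies. Turning to the calculation, gas-phase electronic energy is meant, counted from the reactant-side minimum, if nothing else is said; in that minimum the molecules form one complex.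

The step comes with a barrier of 5.4 kcal/mol, and the blind guess of 3.0 kcal/mol for the barrier was 2.4 kcal/mol too low. For the step as a whole the calculation finds a -1.0 kcal/mol reaction energy, between the minima at either end, the products lying together as one complex. A single initial conformer underlies the barrier.

Now the structures. GFN2-xTB provided the Wiberg bond orders. The reactant side has N6-H6 measuring 1.04 Å at the reactant end of the path and N1-H1 at 1.05 Å at the reactant end of the path. On the product side the optimised structures have an O4-H1 distance of 0.99 Å at the path's end and H6-O5 at 1.00 Å at the end of the path.

Between these two pictures lies the saddle point. For the two bonds that break, N1-H1 at the transition state, 1.34 Å, is longer than N6-H6, 1.10 Å. The same structure carries N6-H6 with a bond order of 0.70 in the transition state and N1-H1 with a bond order of 0.37. Among the heavy atoms it has C2-O4 with a bond order of 1.13, N6-C2 with a bond order of 0.80 and O5-C9 with a bond order of 1.35. The two bonds that form show O4-H1 with a bond order of 0.50 and H6-O5 with a bond order of 0.19.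

The distances on the two oxygens come next. The saddle point has O4-H1 measuring 1.16 Å at the saddle point, and the forecast of 1.15 Å for O4-H1 turned out 0.01 Å too short. Over on the pyridone, the computed structure shows H6-O5 measuring 1.49 Å in the transition state, and the guess of 1.40 Å for H6-O5 ended up 0.09 Å too short. The potential was fitted to ωB97M-V with def2-TZVPD. The energy of the saddle point was lowered by three tenths of a kcal/mol, a shift fitted to DFT on similar steps.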